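Same alkene in both members, `[CH2:8]=[C:5](C)[N+](=O)[O-]`: C5 carries the nitro group and a methyl group, and C8 is the methylene end. The azide is what changes, `N#Cc1ccc([N:1]=[N+:9]=[N-:6])cc1` for the 4-cyanophenyl member and `C[N:1]=[N+:9]=[N-:6]` for the methyl member. In both azides N1 is the nitrogen carrying the group, N9 the middle one and N6 the terminal one. Two bonds form, N1-C8 and N6-C5, and a ring of five atoms closes. C8-C5 drops to a single bond, and so does N1-N9. The changed group sits right on N1, an atom that gains a bond.

The forecaster reasoned that a methyl group would leave the azide an isolated dipole, and that an aryl group conjugated with the azide would make it the more reactive partner. The cyano group should erode part of that aryl advantage by lowering the filled orbital of the azide. The ring should also be able to delocalize charge building on N1 as it bonds to C8. The forecaster concluded that the 4-cyanophenyl member would have the lower barrier, with a margin kept down by the cyano group.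

What follows is electronic energy at ωB97M-V/def2-TZVP on geometries from B3LYP-D3(BJ)/def2-SVP in the gas phase wherever nothing else is named, with each barrier counted from the separated molecules. The blind forecast that the 4-cyanophenyl member would have the lower barrier does not hold: the barrier in electronic energy above the separated molecules at ωB97M-V/def2-TZVP//B3LYP-D3(BJ)/def2-SVP in the gas phase for the 4-cyanophenyl member, 17.9 kcal/mol, is higher than that for the methyl member, 15.2 kcal/mol. As to the size of the gap, the blind forecast of 2.0 kcal/mol for the gap by which the 4-cyanophenyl member would lie below the other, both barriers taken in electronic energy above the separated molecules at ωB97M-V/def2-TZVP//B3LYP-D3(BJ)/def2-SVP in the gas phase, came out 4.7 kcal/mol too large. Computed side by side, the barrier in electronic energy above the separated molecules at ωB97M-V/def2-TZVP//B3LYP-D3(BJ)/def2-SVP in the gas phase of the 4-cyanophenyl member lies 2.7 kcal/mol above that of the methyl member.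

Now each member's transition state, where the reacting atoms form a ring of five. Start with N1-C8, the new bond on the atom carrying the group, then take N6-C5 at the other end of the azide. Charges are IAO charges and bond orders are Wiberg bond orders in the IAO basis, at B3LYP-D3(BJ)/def2-SVP. Across those two bonds and their four atoms, the two members are about the same in the share of its change in bond order that N1-C8 has made, the share of its change in bond order that N6-C5 has made, the charge on N1, the charge on N6, the charge on C8 and the charge on C5, all at the transition state. How far along the path does each one sit? The transition state is early in both members.

Where does the step end? With the ring closed, the reaction energy in electronic energy between the separate, relaxed molecules of the two sides at ωB97M-V/def2-TZVP//B3LYP-D3(BJ)/def2-SVP in the gas phase for the methyl member, -30.8 kcal/mol, is lower than that for the 4-cyanophenyl member, -29.7 kcal/mol. At the geometry's own level, the barrier in electronic energy above the separated molecules at B3LYP-D3(BJ)/def2-SVP in the gas phase for the 4-cyanophenyl member, 12.4 kcal/mol, is higher than that for the methyl member, 10.1 kcal/mol.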